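`C[N+:9](=[CH2:3])[CH-:6]/[CH:10]=[C:5](/c1ccc([N+](=O)[O-])cc1)[CH3:1]`

Let us start with the one thing we change: on C5 we take away the 4-nitrophenyl group and put the acetyl group in its place. Here is the 4-nitrophenyl member on the board: `C[N+:9](=[CH2:3])[CH-:6]/[CH:10]=[C:5](/c1ccc([N+](=O)[O-])cc1)[CH3:1]>>C[N:9]([CH3:3])/[CH:6]=[CH:10]\[C:5](c1ccc([N+](=O)[O-])cc1)=[CH2:1]`. And beside it the acetyl member: `CC(=O)/[C:5](=[CH:10]/[CH-:6][N+:9](C)=[CH2:3])[CH3:1]>>CC(=O)[C:5](/[CH:10]=[CH:6]\[N:9](C)[CH3:3])=[CH2:1]`.

Let us read the drawing. H1 sits on C1 at the start and on C3 at the end; H1-C1 breaks and H1-C3 forms. Along the chain, C1-C5 rises to a double bond, C5-C10 drops to a single bond, C10-C6 rises to a double bond and N9-C3 drops to a single bond. The chain runs C1, C5, C10, C6, N9, C3, with the hydrogen moving between its two ends.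

Now, where is our change? The group stands on C5, and C5 gains no atom and loses none. C5 is the direct neighbour of C1, the carbon that gives up H1. C3, the carbon that takes H1, lies at the other end of the chain.

That leaves us with some open questions. What does the swap do to the barrier? How does each saddle point place H1 between C1 and C3? Where does each step end?

We need the energy convention on the board: the setting, unless another is named: electronic energy, ωB97M-V/def2-TZVP//B3LYP-D3(BJ)/def2-SVP, the gas phase, with a barrier measured from the minimum at the reactant end of the path. In the calculation, from the acetyl member to the 4-nitrophenyl member the barrier in electronic energy above the minimum at the reactant end of the path at ωB97M-V/def2-TZVP//B3LYP-D3(BJ)/def2-SVP in the gas phase goes down by 1.6 kcal/mol, from 6.8 kcal/mol to 5.2 kcal/mol.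

Let us go to the saddle points, beginning at C1, the neighbour of the carbon bearing the group, and moving on to C3. In the optimised structures, H1-C1 at the transition state of the 4-nitrophenyl member, 1.29 Å, is shorter than H1-C3, 1.49 Å. For the other member, H1-C3 at the transition state of the acetyl member, 1.46 Å, is longer than H1-C1, 1.30 Å.

Distances are one measure, and progress in bonding is another. Here we fix our terms: by bond order is meant the Wiberg bond order in the IAO basis, at B3LYP-D3(BJ)/def2-SVP. Which bond to H1 has come further in each member? At the transition state of the 4-nitrophenyl member, H1-C1 and H1-C3 are about equally far along. Likewise, H1-C1 and H1-C3 are about equally far along at the transition state of the acetyl member.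

Setting the two members side by side, the two members are about the same in the H1-C3 distance, the H1-C1 distance, the share of its change in bond order that H1-C3 has made and the share of its change in bond order that H1-C1 has made, all at the transition state. And where on the path does the saddle point stand? We find that the transition state is early in both members.

Now the far end of the path, the product minima: the reaction energy in electronic energy between the minima at the two ends of the path at ωB97M-V/def2-TZVP//B3LYP-D3(BJ)/def2-SVP in the gas phase for the acetyl member, -20.1 kcal/mol, is higher than that for the 4-nitrophenyl member, -25.0 kcal/mol.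

One pair of barriers remains for the board. The 4-nitrophenyl member shows a barrier for the 4-nitrophenyl member of 3.7 kcal/mol in electronic energy above the minimum at the reactant end of the path at B3LYP-D3(BJ)/def2-SVP in the gas phase. The acetyl member shows a barrier for the acetyl member of 4.8 kcal/mol in electronic energy above the minimum at the reactant end of the path at B3LYP-D3(BJ)/def2-SVP in the gas phase.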